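How high is the barrier when this ring starts to move? We put the molecule on the board: `C[N:2](C)[CH:6]1[CH2:4][CH2:1][N:9]([c:3]2c(OC3CN(c4ccc5ccccc5n4)C3)ncc[n:8]2)[CH2:7][CH2:5]1`. We follow the ring C4-C1-N9-C7-C5-C6, and C6 bonds back to C4 to complete a piperidine. Behind energies and structures stands OrbMol v2 (a neural network potential). On C6 we see a dimethylamino group, with N2 as its nitrogen, flanked by the ring carbons C4 and C5. At the opposite corner of the ring, N9 sits between C1 and C7 and carries C3 of a pyrazine ring. N8 lies beside C3 in that aromatic ring, and the carbon on the other side of C3 holds an oxygen. That oxygen leads to an azetidine ring, whose nitrogen carries a quinoline at the carbon beside the quinoline nitrogen. The motion is a piperidine ring leaving its chair. The drawing leaves several things open, and we write them beside the structure. How does N2 stand on C6 at the start? What shape does the ring reach at the far end of the path? What happens at N9 as the ring folds, and does the pyrazine ring stay still on its bond to N9? How far does the whole ring pucker along the way? We take these in order. In the chair, N2 on C6 is axial. The path starts from this chair, which need not be the lower one. A chair stands at the start and a boat-like form at the end. We go to N9 and write down its angles. At the transition state the sum of the three bond angles at N9 comes to 360°; it is about 345° in the chair and about 355° in the boat-like form. The departure from flat about N9-C3 is about 5° in the transition structure. A turn about N9-C3 comes with the motion. The total pucker of the ring is 0.59 Å in the chair, 0.66 Å at the saddle and 0.76 Å in the boat-like form. The potential imitates ωB97M-V in def2-TZVPD. We turn to the energies. Gas-phase electronic energy is meant, measured from the first minimum. The path begins with a climb of 9.6 kcal/mol to the saddle point. The path was followed from one initial conformer. The second minimum sits 4.8 kcal/mol above the first, and the ring then faces a barrier of 4.8 kcal/mol for the way back. This is the first leg of a ring inversion; the way on to the other chair was not computed.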